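`C[Si](C)(C)[C:8]#[N+:9][O-:2].C1[CH:7]=[CH:5]1`

Let us start with the bonds. C8-C7 forms and O2-C5 forms; those are the two new bonds, and nothing in the drawing breaks outright. We have `C[Si](C)(C)[C:8]#[N+:9][O-:2]`, with the trimethylsilyl group on C8, a formal positive charge on N9 and a formal negative charge on O2, and we have `C1[CH:7]=[CH:5]1`, a three-membered carbon ring whose double bond is C7-C5. In the product `C[Si](C)(C)[C:8]1=[N:9][O:2][C@@H:5]2C[C@H:7]12` the triple bond C8-N9 drops to a double bond, and C7-C5 drops to a single bond. C8, N9 and O2 are already linked in a chain, and C7 and C5 are already joined, so the two new bonds close a ring. At the saddle point the reacting atoms form a ring of five atoms: C8, N9, O2, C5 and C7. The small carbon ring stays intact and ends up sharing C5 and C7 with the new heterocycle.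

Now we want an energy, and that needs a convention. For our whiteboard, what follows is electronic energy at B3LYP-D3(BJ)/def2-SVP in the gas phase wherever nothing else is named, with each barrier counted from the separated molecules. The saddle point and the minima on both sides are optimised at that level, and every other level is a single point on those structures.

What do we want to know? How high is the climb to this saddle point, and how far does the number depend on the level we quote it at?

We take the shifts one level at a time. To begin, set against B3LYP-D3(BJ)/def2-SVP, B3LYP-D3(BJ)/6-31G(d)//B3LYP-D3(BJ)/def2-SVP moves the barrier, counted from the separated molecules, by 1.0 kcal/mol, which counts as about the same, both in electronic energy in the gas phase. Next, set against B3LYP-D3(BJ)/def2-SVP, M06-2X/6-31G(d)//B3LYP-D3(BJ)/def2-SVP raises the barrier, counted from the separated molecules, by 3.5 kcal/mol, both in electronic energy in the gas phase. With the other basis set of that family, set against B3LYP-D3(BJ)/def2-SVP, M06-2X/6-311+G(d,p)//B3LYP-D3(BJ)/def2-SVP raises the barrier, counted from the separated molecules, by 4.7 kcal/mol, both in electronic energy in the gas phase. And for the remaining level, set against B3LYP-D3(BJ)/def2-SVP, PBE0-D3(BJ)/def2-TZVP//B3LYP-D3(BJ)/def2-SVP raises the barrier, counted from the separated molecules, by 1.9 kcal/mol, both in electronic energy in the gas phase.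

Then the barriers themselves, in that order. The geometry's own level gives a barrier of 9.9 kcal/mol in electronic energy above the separated molecules at B3LYP-D3(BJ)/def2-SVP in the gas phase. Beside it we write a barrier of 8.9 kcal/mol in electronic energy above the separated molecules at B3LYP-D3(BJ)/6-31G(d)//B3LYP-D3(BJ)/def2-SVP in the gas phase. The third entry on the board is a barrier of 13.4 kcal/mol in electronic energy above the separated molecules at M06-2X/6-31G(d)//B3LYP-D3(BJ)/def2-SVP in the gas phase. Under it stands a barrier of 14.6 kcal/mol in electronic energy above the separated molecules at M06-2X/6-311+G(d,p)//B3LYP-D3(BJ)/def2-SVP in the gas phase. The column closes with a barrier of 11.7 kcal/mol in electronic energy above the separated molecules at PBE0-D3(BJ)/def2-TZVP//B3LYP-D3(BJ)/def2-SVP in the gas phase.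

And what does the step release or cost overall? For the geometry's own level the calculation finds a reaction energy in electronic energy between the separate, relaxed molecules of the two sides at B3LYP-D3(BJ)/def2-SVP in the gas phase that comes to -54.6 kcal/mol. The next line of the board holds a reaction energy in electronic energy between the separate, relaxed molecules of the two sides at B3LYP-D3(BJ)/6-31G(d)//B3LYP-D3(BJ)/def2-SVP in the gas phase that comes to -58.4 kcal/mol. We then write a reaction energy in electronic energy between the separate, relaxed molecules of the two sides at M06-2X/6-31G(d)//B3LYP-D3(BJ)/def2-SVP in the gas phase that comes to -62.6 kcal/mol. After that comes a reaction energy in electronic energy between the separate, relaxed molecules of the two sides at M06-2X/6-311+G(d,p)//B3LYP-D3(BJ)/def2-SVP in the gas phase that comes to -58.3 kcal/mol. The final line is a reaction energy in electronic energy between the separate, relaxed molecules of the two sides at PBE0-D3(BJ)/def2-TZVP//B3LYP-D3(BJ)/def2-SVP in the gas phase that comes to -59.1 kcal/mol.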